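`C[C:8]1=[CH:2][C@@:1]2(CO)[N:9]=[N:4][C@@H:3]1[N:7]=[N:5]2`

C1-N5 and N7-C3 are the two bonds we have to break in `C[C:8]1=[CH:2][C@@:1]2(CO)[N:9]=[N:4][C@@H:3]1[N:7]=[N:5]2>>C[c:8]1[cH:3][n:4][n:9][c:1](CO)[cH:2]1.[N:7]#[N:5]`. Nothing new has to be joined: every pair of atoms that ends up bonded is bonded already. Let us read the reactant slowly. C1 carries the hydroxymethyl group, C8 carries the methyl group, and C3 carries a hydrogen. The six atoms C1, C2, C8, C3, N4 and N9 make up one ring, and the N5-N7 unit links C1 to C3. With C1-N5 and N7-C3 gone, N5 and N7 leave as dinitrogen, and the six-membered ring remains as the other product. In the drawing, N5-N7 is a double bond on the left and a triple bond on the right.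

As drawn, from left to right, this step is a retro-Diels-Alder loss of dinitrogen from the bicyclic adduct of an azine and an alkyne.

So what do we want to know? How high is the saddle point between the bicyclic reactant and the two products? How much energy lies between the two sides? And what does each level of theory make of this one saddle point?

We locate the saddle point and the minima on both sides at B3LYP-D3(BJ)/def2-SVP, and each other level is a single point on those geometries. From here on, what follows is electronic energy at B3LYP-D3(BJ)/def2-SVP in the gas phase, with each barrier counted from the reactant at its lowest located minimum, wherever nothing else is named.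

The calculation finds a barrier of 1.3 kcal/mol at B3LYP-D3(BJ)/def2-SVP in the gas phase, in electronic energy, above the reactant at its lowest located minimum. Between the two sides lies a reaction energy of -58.4 kcal/mol at B3LYP-D3(BJ)/def2-SVP in the gas phase, in electronic energy, between the separate, relaxed molecules of the two sides.

Let us change the basis set and keep the functional. On those geometries we now have a barrier of 1.2 kcal/mol at B3LYP-D3(BJ)/6-31G(d)//B3LYP-D3(BJ)/def2-SVP in the gas phase, in electronic energy, above the reactant at its lowest located minimum. For the overall step it has a reaction energy of -56.5 kcal/mol at B3LYP-D3(BJ)/6-31G(d)//B3LYP-D3(BJ)/def2-SVP in the gas phase, in electronic energy, between the separate, relaxed molecules of the two sides. With B3LYP-D3(BJ)/def2-SVP as the reference, B3LYP-D3(BJ)/6-31G(d)//B3LYP-D3(BJ)/def2-SVP moves the barrier, counted from the reactant at its lowest located minimum, by no more than 0.1 kcal/mol, in electronic energy in the gas phase: the two values count as about the same.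

Next come two levels that share a new functional and differ in basis set. We write down a barrier of 1.9 kcal/mol at M06-2X/6-311+G(d,p)//B3LYP-D3(BJ)/def2-SVP in the gas phase, in electronic energy, above the reactant at its lowest located minimum. Beside it goes a reaction energy of -60.3 kcal/mol at M06-2X/6-311+G(d,p)//B3LYP-D3(BJ)/def2-SVP in the gas phase, in electronic energy, between the separate, relaxed molecules of the two sides. With B3LYP-D3(BJ)/def2-SVP as the reference, M06-2X/6-311+G(d,p)//B3LYP-D3(BJ)/def2-SVP moves the barrier, counted from the reactant at its lowest located minimum, by no more than 0.6 kcal/mol, in electronic energy in the gas phase: the two values count as about the same. The other basis set brings a barrier of 1.9 kcal/mol at M06-2X/def2-TZVP//B3LYP-D3(BJ)/def2-SVP in the gas phase, in electronic energy, above the reactant at its lowest located minimum. The overall step now carries a reaction energy of -62.1 kcal/mol at M06-2X/def2-TZVP//B3LYP-D3(BJ)/def2-SVP in the gas phase, in electronic energy, between the separate, relaxed molecules of the two sides. With B3LYP-D3(BJ)/def2-SVP as the reference, M06-2X/def2-TZVP//B3LYP-D3(BJ)/def2-SVP moves the barrier, counted from the reactant at its lowest located minimum, by no more than 0.6 kcal/mol, in electronic energy in the gas phase: the two values count as about the same.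

Two levels remain on the board, each with a functional of its own. One of them has a barrier of 2.3 kcal/mol at ωB97M-V/def2-TZVP//B3LYP-D3(BJ)/def2-SVP in the gas phase, in electronic energy, above the reactant at its lowest located minimum. Its figure for the overall step is a reaction energy of -60.3 kcal/mol at ωB97M-V/def2-TZVP//B3LYP-D3(BJ)/def2-SVP in the gas phase, in electronic energy, between the separate, relaxed molecules of the two sides. With B3LYP-D3(BJ)/def2-SVP as the reference, ωB97M-V/def2-TZVP//B3LYP-D3(BJ)/def2-SVP moves the barrier, counted from the reactant at its lowest located minimum, by no more than 1.0 kcal/mol, in electronic energy in the gas phase: the two values count as about the same. The last level on those geometries brings a barrier of 2.4 kcal/mol at ωB97X-D/6-311+G(d,p)//B3LYP-D3(BJ)/def2-SVP in the gas phase, in electronic energy, above the reactant at its lowest located minimum. We add a reaction energy of -60.1 kcal/mol at ωB97X-D/6-311+G(d,p)//B3LYP-D3(BJ)/def2-SVP in the gas phase, in electronic energy, between the separate, relaxed molecules of the two sides. With B3LYP-D3(BJ)/def2-SVP as the reference, ωB97X-D/6-311+G(d,p)//B3LYP-D3(BJ)/def2-SVP gives a barrier, counted from the reactant at its lowest located minimum, that is 1.1 kcal/mol higher, in electronic energy in the gas phase.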